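`C[C:4]1=[C:1](c2ccccc2)[C@@:10]2(F)[C:3](=O)[O:6][C@@H:11]1[CH:9]=[CH:2]2`

In the bicyclic reactant, fluorine sits on C10, which also carries the carbonyl carbon C3. The neighbouring C1 bears the phenyl group, and C4 bears the methyl group. C11 holds a hydrogen and the ring oxygen O6, and it is bonded to C4 and C9. The step as drawn is `C[C:4]1=[C:1](c2ccccc2)[C@@:10]2(F)[C:3](=O)[O:6][C@@H:11]1[CH:9]=[CH:2]2>>O=[C:3]=[O:6].C[c:4]1[cH:11][cH:9][cH:2][c:10](F)[c:1]1-c1ccccc1`. As drawn, from left to right, this step is a retro-Diels-Alder loss of carbon dioxide from the bicyclic adduct of a 2-pyrone and an alkyne. C10-C3 and C11-O6 break. The bridge of C3 and O6 leaves as carbon dioxide, and the six carbons C1, C2, C4, C9, C10 and C11 remain as a benzene ring.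

The forecaster reasoned that the new benzene ring and the linear carbon dioxide would drive the step forward. It reasoned that a ring partly formed at the saddle point would ease the barrier. The forecaster thought the fluorine on C10 would slightly stiffen C10-C3. It expected the phenyl on C1 and the methyl on C4 to stabilise the forming ring.

For what comes next, energies are given in electronic energy at ωB97M-V/def2-TZVP//B3LYP-D3(BJ)/def2-SVP in the gas phase, unless something else is named, and a barrier is counted from the reactant at its lowest located minimum. The climb to the saddle point is a 19.9 kcal/mol barrier in electronic energy above the reactant at its lowest located minimum at ωB97M-V/def2-TZVP//B3LYP-D3(BJ)/def2-SVP in the gas phase. The blind forecast of 26.0 kcal/mol for the barrier in electronic energy above the reactant at its lowest located minimum at ωB97M-V/def2-TZVP//B3LYP-D3(BJ)/def2-SVP in the gas phase came out 6.1 kcal/mol too high.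

The bare electronic energy is only the first kind of energy to consider. Zero-point energy is the vibrational energy that a molecule keeps even at absolute zero. With that term included, the calculation arrives at an 18.2 kcal/mol barrier in electronic energy with zero-point energy above the reactant at its lowest located minimum at ωB97M-V/def2-TZVP//B3LYP-D3(BJ)/def2-SVP in the gas phase. Thermal terms then give an 18.3 kcal/mol barrier in enthalpy above the reactant at its lowest located minimum at ωB97M-V/def2-TZVP//B3LYP-D3(BJ)/def2-SVP in the gas phase. The step to free energy brings an 18.0 kcal/mol barrier in free energy (harmonic, 1 atm) above the reactant at its lowest located minimum at ωB97M-V/def2-TZVP//B3LYP-D3(BJ)/def2-SVP in the gas phase. Treating the low modes separately yields an 18.1 kcal/mol barrier in free energy (low modes after Grimme, 1 atm) above the reactant at its lowest located minimum at ωB97M-V/def2-TZVP//B3LYP-D3(BJ)/def2-SVP in the gas phase. The standard state is the remaining choice, and the harmonic treatment now has an 18.0 kcal/mol barrier in free energy (harmonic, 1 M) above the reactant at its lowest located minimum at ωB97M-V/def2-TZVP//B3LYP-D3(BJ)/def2-SVP in the gas phase. Its low-mode counterpart comes to an 18.1 kcal/mol barrier in free energy (low modes after Grimme, 1 M) above the reactant at its lowest located minimum at ωB97M-V/def2-TZVP//B3LYP-D3(BJ)/def2-SVP in the gas phase.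

The same structures can also be taken to other levels of theory. The barrier in electronic energy above the reactant at its lowest located minimum in the gas phase, always with the saddle point and the minima on both sides as optimised at B3LYP-D3(BJ)/def2-SVP, comes to 15.1 kcal/mol at B3LYP-D3(BJ)/def2-SVP, 14.4 kcal/mol at B3LYP-D3(BJ)/6-31G(d), 13.3 kcal/mol at B3LYP-D3(BJ)/def2-TZVP, 20.4 kcal/mol at M06-2X/def2-TZVP and 19.9 kcal/mol at ωB97M-V/def2-TZVP. Each of these can be set against the level of the geometries. For the first comparison, going from B3LYP-D3(BJ)/def2-SVP to B3LYP-D3(BJ)/6-31G(d)//B3LYP-D3(BJ)/def2-SVP, in electronic energy in the gas phase, moves the barrier, counted from the reactant at its lowest located minimum, by 0.7 kcal/mol, which counts as about the same. Going from B3LYP-D3(BJ)/def2-SVP to B3LYP-D3(BJ)/def2-TZVP//B3LYP-D3(BJ)/def2-SVP, in electronic energy in the gas phase, lowers the barrier, counted from the reactant at its lowest located minimum, by 1.8 kcal/mol. Going from B3LYP-D3(BJ)/def2-SVP to M06-2X/def2-TZVP//B3LYP-D3(BJ)/def2-SVP, in electronic energy in the gas phase, raises the barrier, counted from the reactant at its lowest located minimum, by 5.3 kcal/mol.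

What remains is where the step leads, to the benzene ring and carbon dioxide. The path has a reaction energy in electronic energy between the minima at the two ends of the path at ωB97M-V/def2-TZVP//B3LYP-D3(BJ)/def2-SVP in the gas phase that comes to -48.4 kcal/mol. The geometry calculation has a reaction energy in electronic energy between the minima at the two ends of the path at B3LYP-D3(BJ)/def2-SVP in the gas phase that comes to -53.5 kcal/mol. The two products have a reaction energy in electronic energy between the separate, relaxed molecules of the two sides at ωB97M-V/def2-TZVP//B3LYP-D3(BJ)/def2-SVP in the gas phase that comes to -44.1 kcal/mol. The blind forecast of -52.0 kcal/mol for the reaction energy in electronic energy between the separate, relaxed molecules of the two sides at ωB97M-V/def2-TZVP//B3LYP-D3(BJ)/def2-SVP in the gas phase came out 7.9 kcal/mol too low.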